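Which bonds have to be made and broken in `[CH3:6][OH:5].Clc1ccc([N:3]=[CH2:7])cc1>>[CH2:6]=[O:5].Clc1ccc([NH:3][CH3:7])cc1`? The step drawn here, read from left to right, is an uncatalysed transfer of two hydrogens from an alcohol to an imine.

H6-C7 and H5-N3 are new on the product side; H6-C6 and O5-H5 are gone from it. H6 passes from C6 to C7, and H5 passes from O5 to N3.

What are the two molecules on the left? `[CH3:6][OH:5]` is methanol, with O5 bonded to C6 and to H5, and with H6 as one of three hydrogens on C6. `[CH2:7]=[N:3]c1ccc(Cl)cc1` is an imine, in which C7 is doubly bonded to N3.

What sits on N3 and C7 beyond that double bond? N3 bears a benzene ring, and a chlorine stands para to N3 on that ring. C7 bears two hydrogens and no other group.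

What are the two molecules on the right? `[CH2:6]=[O:5]` is formaldehyde: C6-O5 rises to a double bond, and C6 has two hydrogens. `[CH3:7][NH:3]c1ccc(Cl)cc1` is a secondary amine: C7-N3 drops to a single bond, and C7 is a methyl carbon with the former H6 as one of its three hydrogens.

A reaction energy is the difference between the separate, relaxed molecules of the two sides; both levels are run on one set of geometries, from B3LYP-D3(BJ)/def2-SVP; the comparison is of electronic energies in the gas phase.

This step's reaction energy is -9.2 kcal/mol at B3LYP-D3(BJ)/def2-SVP and -6.3 kcal/mol at ωB97M-V/def2-TZVP; that is a shift of +2.9 kcal/mol.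

Over 168 counted steps of this class, the median shift is +1.7 kcal/mol and eight of ten fall between +0.2 kcal/mol and +2.8 kcal/mol; this step is among those counted and lies over that span.

For a further step in this class, the estimate of the reaction energy at ωB97M-V/def2-TZVP is the value at B3LYP-D3(BJ)/def2-SVP plus 1.7 kcal/mol; 1.5 kcal/mol is the margin, as far as that span reaches from the median; the margin tells how well the one level can stand in for the other in this class, not how accurate either is.

This step by the rule: -9.2 kcal/mol plus 1.7 kcal/mol comes to -7.5 kcal/mol, where ωB97M-V/def2-TZVP gives -6.3 kcal/mol; the difference, 1.2 kcal/mol, is inside the margin; a step beyond the span's end nearer the median can still lie inside the margin, which is the span's longer side.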